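`C[C:5](C)=[N:9]N[C:2](=O)[OH:1]`

Notes to self on the bonds that have to be made and broken. C2-N9 forms, C5-O1 forms, and C2-O1 breaks. C5-N9, drawn double in the reactant, drops to a single bond in the product. Whole step with labels: `C[C:5](C)=[N:9]N[C:2](=O)[OH:1]>>C[C:5](C)([N:9]1N[C:2]1=O)[OH:1]`.

Reading the reactant `C[C:5](C)=[N:9]N[C:2](=O)[OH:1]`: C5 carries two methyl groups and is double-bonded to N9. N9 is joined through the neighbouring nitrogen to the carbonyl carbon C2, and C2 holds the hydroxyl oxygen O1. In the product `C[C:5](C)([N:9]1N[C:2]1=O)[OH:1]` the hydroxyl group sits on C5, and N9, the other nitrogen and C2 make up a three-membered ring that keeps the carbonyl oxygen on C2. So the hydroxyl group moves as a unit from C2 to C5 while N9 takes its place on C2. At the saddle point the reacting atoms O1, C2, N9 and C5 form a ring of four atoms.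

The saddle point and the minima on both sides were optimised at B3LYP-D3(BJ)/def2-SVP. Every other level below is a single point on those geometries.

Questions to keep open while reading on. How high is the barrier for this hydroxyl transfer? How does the number differ when the level is changed? What does the dispersion term contribute? And where does the product lie relative to the reactant?

Convention before any energy appears: energies are given in electronic energy at B3LYP-D3(BJ)/def2-SVP in the gas phase, unless something else is named, and a barrier is counted from the minimum at the reactant end of the path.

Shifts come ahead of absolute values, starting with the dispersion term on the geometry's own level: at B3LYP-D3(BJ)/def2-SVP, in electronic energy, the D3(BJ) dispersion term moves the barrier, counted from the minimum at the reactant end of the path, by 0.1 kcal/mol, which counts as about the same. Next the change of level to the Minnesota one with the triple-zeta basis set: going from B3LYP-D3(BJ)/def2-SVP to M06-2X/def2-TZVP//B3LYP-D3(BJ)/def2-SVP, in electronic energy in the gas phase, moves the barrier, counted from the minimum at the reactant end of the path, by 1.0 kcal/mol, which counts as about the same. Then the range-separated one with the same basis set: going from B3LYP-D3(BJ)/def2-SVP to ωB97M-V/def2-TZVP//B3LYP-D3(BJ)/def2-SVP, in electronic energy in the gas phase, lowers the barrier, counted from the minimum at the reactant end of the path, by 3.9 kcal/mol.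

Now the barriers themselves, in the same order of levels. For the hydroxyl transfer through the four-atom ring, the barrier in electronic energy above the minimum at the reactant end of the path in the gas phase, always with the saddle point and the minima on both sides as optimised at B3LYP-D3(BJ)/def2-SVP, comes to 76.3 kcal/mol at B3LYP-D3(BJ)/def2-SVP, 76.1 kcal/mol at B3LYP/def2-SVP, 75.3 kcal/mol at M06-2X/def2-TZVP and 72.4 kcal/mol at ωB97M-V/def2-TZVP.

Reaction energies get their own paragraph, same order again. On the geometry's own level the calculation finds a reaction energy in electronic energy between the minima at the two ends of the path at B3LYP-D3(BJ)/def2-SVP in the gas phase that comes to 34.6 kcal/mol. With the dispersion term left off, the step has a reaction energy in electronic energy between the minima at the two ends of the path at B3LYP/def2-SVP//B3LYP-D3(BJ)/def2-SVP in the gas phase that comes to 34.5 kcal/mol. The third entry for my notes is a reaction energy in electronic energy between the minima at the two ends of the path at M06-2X/def2-TZVP//B3LYP-D3(BJ)/def2-SVP in the gas phase that comes to 30.7 kcal/mol. The final entry is a reaction energy in electronic energy between the minima at the two ends of the path at ωB97M-V/def2-TZVP//B3LYP-D3(BJ)/def2-SVP in the gas phase that comes to 31.1 kcal/mol.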